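Start with the groups on the reacting atoms, as drawn: `c1ccc(/[C:8](=[CH:9]\COC[CH:1]=[CH2:4])[CH:7]=[CH2:6])nc1>>c1ccc([C:8]2=[CH:7][CH2:6][CH2:4][C@H:1]3COC[C@H:9]32)nc1`. C8 carries the pyridine ring. C9 carries a chain of two methylene groups around an ether oxygen, and that chain runs on to C1. C1 is the inner carbon of a terminal alkene that ends in C4, and C7, next to C8, is the inner carbon of a second terminal alkene that ends in C6. Two bonds form, C9-C1 and C6-C4. C1-C4, C9-C8 and C7-C6 each drop to a single bond, and C8-C7 rises to a double bond. The product has a six-membered carbon ring fused to a five-membered ring holding the oxygen. As drawn, from left to right, this step is an intramolecular Diels-Alder reaction. The saddle point studied here is the cis one.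

The forecaster expected only a modest electronic push from the pyridyl ring on C8, away from the bonds being made. It reasoned that the alkene of the ether arm would be essentially unactivated. The forecaster expected a further cost for bringing the diene into its s-cis arrangement. The forecaster judged the barrier from these points. The forecaster reasoned that trading two pi bonds for two sigma bonds would be strongly exothermic. It expected the lost diene conjugation and the fused ring system to trim that gain.

Now the energies: unless something else is named, barriers are counted from the reactant at its lowest located minimum and given in electronic energy, in the gas phase, at ωB97M-V/def2-TZVP//B3LYP-D3(BJ)/def2-SVP. The calculation puts the step at a barrier of 24.9 kcal/mol above the reactant at its lowest located minimum, in electronic energy at ωB97M-V/def2-TZVP//B3LYP-D3(BJ)/def2-SVP in the gas phase. On the barrier, the blind forecast of 24.0 kcal/mol for the barrier in electronic energy above the reactant at its lowest located minimum at ωB97M-V/def2-TZVP//B3LYP-D3(BJ)/def2-SVP in the gas phase proved 0.9 kcal/mol too low, which counts as a hit.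

A second starting point is available, the path's own end. Counted that way, the same saddle point has a barrier of 22.4 kcal/mol above the minimum at the reactant end of the path, in electronic energy at ωB97M-V/def2-TZVP//B3LYP-D3(BJ)/def2-SVP in the gas phase.

Next, the level. Side by side, the barrier in electronic energy above the reactant at its lowest located minimum in the gas phase, always with the saddle point and the minima on both sides as optimised at B3LYP-D3(BJ)/def2-SVP, comes to 19.8 kcal/mol at B3LYP-D3(BJ)/def2-SVP, 22.4 kcal/mol at B3LYP/6-31G(d), 19.9 kcal/mol at B3LYP-D3(BJ)/6-31G(d), 22.0 kcal/mol at M06-2X/6-31G(d) and 24.9 kcal/mol at ωB97M-V/def2-TZVP. Going through the swaps one by one, in electronic energy in the gas phase, the change from B3LYP-D3(BJ)/def2-SVP to B3LYP/6-31G(d)//B3LYP-D3(BJ)/def2-SVP raises the barrier, counted from the reactant at its lowest located minimum, by 2.6 kcal/mol. Then, in electronic energy in the gas phase, the change from B3LYP-D3(BJ)/def2-SVP to B3LYP-D3(BJ)/6-31G(d)//B3LYP-D3(BJ)/def2-SVP moves the barrier, counted from the reactant at its lowest located minimum, by 0.1 kcal/mol: the two values count as about the same. And then, in electronic energy in the gas phase, the change from B3LYP-D3(BJ)/def2-SVP to M06-2X/6-31G(d)//B3LYP-D3(BJ)/def2-SVP raises the barrier, counted from the reactant at its lowest located minimum, by 2.2 kcal/mol.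

Solvent comes last, one continuum setting at a time. The barrier, counted from the reactant at its lowest located minimum, moves by 0.6 kcal/mol on the way from the gas phase into a conductor-like polarizable continuum model of acetonitrile, at B3LYP-D3(BJ)/def2-SVP, in electronic energy: the two values count as about the same. Switching the solvent model, the barrier, counted from the reactant at its lowest located minimum, moves by 0.2 kcal/mol on the way from the gas phase into the SMD (solvation model based on density) continuum model of acetonitrile, at B3LYP-D3(BJ)/def2-SVP, in electronic energy: the two values count as about the same. Switching the solvent, the barrier, counted from the reactant at its lowest located minimum, moves by 0.3 kcal/mol on the way from the gas phase into a conductor-like polarizable continuum model of toluene, at B3LYP-D3(BJ)/def2-SVP, in electronic energy: the two values count as about the same. Switching the model once again, the barrier, counted from the reactant at its lowest located minimum, moves by 0.5 kcal/mol on the way from the gas phase into the SMD (solvation model based on density) continuum model of toluene, at B3LYP-D3(BJ)/def2-SVP, in electronic energy: the two values count as about the same.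

Now where the step leads. The step has a reaction energy that comes to -36.4 kcal/mol between the minima at the two ends of the path, in electronic energy at B3LYP-D3(BJ)/def2-SVP in the gas phase. It also has a reaction energy that comes to -39.0 kcal/mol between the minima at the two ends of the path, in electronic energy at ωB97M-V/def2-TZVP//B3LYP-D3(BJ)/def2-SVP in the gas phase. It ends with a reaction energy that comes to -44.6 kcal/mol between the reactant and the product, each at its lowest located minimum, in electronic energy at ωB97M-V/def2-TZVP//B3LYP-D3(BJ)/def2-SVP in the gas phase. The blind forecast of -38.0 kcal/mol for the reaction energy in electronic energy between the reactant and the product, each at its lowest located minimum at ωB97M-V/def2-TZVP//B3LYP-D3(BJ)/def2-SVP in the gas phase proved 6.6 kcal/mol too high.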